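What happens in `C1C[C:5](=[CH2:9])[C:4]1=[CH2:2].COC(OC)[CH:6]=[O:8]>>COC(OC)[C@H:6]1[CH2:2][C:4]2=[C:5](CC2)[CH2:9][O:8]1`, how high is the barrier, and what does the transition state look like?

Seeing only the structures, the forecaster thought that the four-membered ring would lock the diene in its reactive shape and lower the barrier. Let us set out what is drawn before following that thought further. The step drawn here, read from left to right, is a hetero-Diels-Alder reaction of a diene with a heterodienophile. Partner A is `[CH2:2]=[C:4]1CC[C:5]1=[CH2:9]`, which bears C2, C4, C5 and C9, and partner B is `COC([CH:6]=[O:8])OC`, which bears C6 and O8. In the drawing, C2-C6 and C9-O8 form. C4-C5 rises to a double bond, while C2-C4, C5-C9 and C6-O8 each drop to a single bond. The product has a six-membered ring holding one oxygen, fused to the four-membered ring.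

Now back to the forecaster. It thought that the new double bond would pay a price for ending up inside a four-membered ring. The forecaster reasoned that the dimethoxymethyl group on C6 would activate the carbonyl only weakly. The forecaster argued that the carbonyl pi bond would be strong and polar, and that an aldehyde would react less readily than a comparable alkene. The forecaster inferred one figure for the barrier from these opposing points.

For the bonds, the forecaster expected the polar carbonyl to make the transition state uneven. It reasoned that C6 would carry the larger coefficient of the acceptor orbital and that C2 would attack it first. The forecaster expected C2-C6 to be the shorter forming bond, with C9-O8 lagging and still long. The step should release energy but not strongly. The forecaster concluded from this and from those two bonds that the transition state would be central.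

Now turn to the calculation. Energies are given in electronic energy at ωB97M-V/def2-TZVP//B3LYP-D3(BJ)/def2-SVP in the gas phase and a barrier is counted from the separated molecules, unless something else is named. The path runs in one stage, over a saddle point with a single imaginary frequency of 494i cm-1. How high is that saddle point? Level after level on the same structures (the saddle point and the minima on both sides, from B3LYP-D3(BJ)/def2-SVP), the barrier in electronic energy above the separated molecules in the gas phase reads 15.0 kcal/mol at B3LYP-D3(BJ)/def2-SVP, 20.2 kcal/mol at B3LYP-D3(BJ)/def2-TZVP, 16.8 kcal/mol at PBE0-D3(BJ)/def2-TZVP, 21.8 kcal/mol at ωB97X-D/6-311+G(d,p) and 21.8 kcal/mol at ωB97M-V/def2-TZVP. The blind forecast of 24.0 kcal/mol for the barrier in electronic energy above the separated molecules at ωB97M-V/def2-TZVP//B3LYP-D3(BJ)/def2-SVP in the gas phase came out 2.2 kcal/mol too high. For the whole step, the calculation places a reaction energy of -27.3 kcal/mol in electronic energy between the separate, relaxed molecules of the two sides at ωB97M-V/def2-TZVP//B3LYP-D3(BJ)/def2-SVP in the gas phase.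

What does it cost to bring the partners into the shape of the saddle point? The electronic distortion energy of partner A at B3LYP-D3(BJ)/def2-SVP in the gas phase, 24.4 kcal/mol, is larger than that of partner B, 16.2 kcal/mol. Against that cost stands an electronic interaction energy of -25.7 kcal/mol between the two distorted partners at the transition state at B3LYP-D3(BJ)/def2-SVP in the gas phase. And the frontier orbitals? The gap from the HOMO of partner A to the LUMO of partner B at B3LYP-D3(BJ)/def2-SVP, 5.1 eV, is smaller than the gap from the HOMO of partner B to the LUMO of partner A at B3LYP-D3(BJ)/def2-SVP, 5.9 eV.

How far apart are the reacting atoms at the saddle point? The optimised structure has C2-C6 measuring 2.05 Å at the transition state. The forecast of 2.10 Å for C2-C6 came out 0.05 Å too long, which counts as a hit. On the oxygen side it has C9-O8 measuring 2.02 Å. The forecast of 2.32 Å for C9-O8 came out 0.30 Å too long. For comparison, the new ring of the product has C2-C6 measuring 1.55 Å at the product end of the path and C9-O8 measuring 1.43 Å.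

Next come charge and bond order. Charges are IAO charges and bond orders are Wiberg bond orders in the IAO basis, at B3LYP-D3(BJ)/def2-SVP. How much charge has crossed between the partners? Partner A has given up 0.23 e of charge at the transition state, and partner B has taken up 0.23 e of charge at the transition state. How far have the forming bonds come? C2-C6 stands at 48% of its change in bond order at the transition state, and C9-O8 stands at 38% of its change in bond order. On average the two forming bonds stand at 43% of their change in bond order, and the structure has a synchronicity of 0.88 at the transition state. The blind forecast that the transition state would be central holds: the saddle point is central.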